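`[CH:1]#[N+:8][O-:9].FC(F)(F)/[N:4]=[CH:3]/c1ccccc1>>FC(F)(F)[N:4]1[CH:1]=[N:8][O:9][C@H:3]1c1ccccc1`

`C=C[C:1]#[N+:8][O-:9].FC(F)(F)/[N:4]=[CH:3]/c1ccccc1>>C=C[C:1]1=[N:8][O:9][C@H:3](c2ccccc2)[N:4]1C(F)(F)F`

As drawn, from left to right, either reaction is a 1,3-dipolar cycloaddition of a nitrile oxide to an imine.

The imine partner is common to the hydrogen member and the vinyl member. Its carbon, C3, carries a phenyl group and a hydrogen; its nitrogen, N4, carries a trifluoromethyl group; and the two atoms are joined by the double bond N4-C3, with phenyl and trifluoromethyl drawn on opposite sides of it. The other partner in each member is a nitrile oxide, a chain of the three atoms C1, N8 and O9: C1 is triply bonded to N8, which bears a formal positive charge, and N8 is singly bonded to O9, which bears a formal negative charge. In both members two bonds form: C1-N4 and O9-C3. As drawn, no bond breaks; C1-N8 goes from triple to double, and N4-C3 drops to a single bond. The formal charges on N8 and O9 disappear in the same step. The one group that is changed is the substituent on C1: a hydrogen atom in the hydrogen member, a vinyl group in the vinyl member. It sits directly on a reacting atom, the carbon that takes up the new bond to N4. Each product is a neutral five-membered ring running C1, N8, O9, C3, N4; C3 is now a stereocentre, and the groups on C1, C3 and N4 stay in place.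

Each structure is the one optimised in the gas phase, and the solvent model is laid on it by a single point; the barriers are told in electronic energy, all of them at B3LYP-D3(BJ)/def2-SVP; two barriers that lie 1.0 kcal/mol or less apart count as too close to call; the two barriers have one kind of zero: the separated molecules. In the gas phase the calculation gives 9.5 kcal/mol for the hydrogen member and 7.2 kcal/mol for the vinyl member, a gap of 2.3 kcal/mol with the vinyl member as the lower. The hydrogen member's barrier stands at 12.1 kcal/mol and the vinyl member's at 9.9 kcal/mol in a conductor-like polarizable continuum model of acetonitrile; between the two lies a gap of 2.2 kcal/mol, the vinyl member being the lower. With the change of medium the hydrogen member's barrier moves by +2.6 kcal/mol and the vinyl member's by +2.7 kcal/mol; the gap, the vinyl member's barrier less the hydrogen member's, goes from -2.3 kcal/mol to -2.2 kcal/mol: a move of 0.1 kcal/mol. With 67 pairs of 59 reactions of this class counted, the same change of medium moves a barrier by 2.5 kcal/mol in the median and a pair's gap by 0.4 kcal/mol, sizes without sign; eight of ten gaps move by 1.6 kcal/mol or less; 56 of the pairs have a gap that is called in the gas phase: in the conductor-like model of acetonitrile the order is kept in 51 of these, turned round in none and too close to call in 5; the count holds this pair too. Turning to a further pair of the class, the gap in the conductor-like model of acetonitrile is estimated as the gap in the gas phase, plus or minus 1.6 kcal/mol in eight cases of ten; a barrier by itself moves by 2.5 kcal/mol in the median, at least twice as far as a gap (0.4 kcal/mol); how true the continuum model is lies outside these numbers. This pair's own move of the gap, 0.1 kcal/mol, lies within the 1.6 kcal/mol of eight in ten; the vinyl member has the lower barrier in the gas phase and in the conductor-like model of acetonitrile alike: the order holds.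

How often such an estimate holds was counted on some computed cases of the class; for further cases it may hold less often.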